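`C[C:6](C)([C:8]#[CH:9])[O:4][S@@:7](=O)C#N`

Five atoms make up the ring in which the bonds change: S7, O4, C6, C8 and C9. The reaction as drawn is `C[C:6](C)([C:8]#[CH:9])[O:4][S@@:7](=O)C#N>>C[C:6](C)=[C:8]=[CH:9][S@:7](=O)(C#N)=[O:4]`. As drawn, from left to right, this step is a [2,3] rearrangement of a propargyl sulfinate to an allenyl sulfone.

Go round the ring from S7. On the left, O4 links S7 to C6, C6 is joined to C8, and C8 and C9 share a triple bond. C6 carries two methyl groups, and C9 carries a hydrogen. S7 carries the cyano group and a second oxygen, and it has no bond to C9 yet. On the right, S7 is bonded to C9 and holds two doubly bonded oxygens, one of them O4. C6, C8 and C9 now stand in a chain joined by two double bonds. Neither side carries a formal charge as drawn.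

Reading across the arrow, C9-S7 forms and C6-O4 breaks. C8-C6 rises to a double bond, O4-S7 rises to a double bond, and C9-C8 drops to a double bond. The three carbons C6, C8 and C9 stay joined in a row on both sides, S7 stays bonded to O4, and the cyano group stays on S7. The sulfur and O4 therefore move from the C6 end of that row to the C9 end.

The two bonds to watch are C9-S7 and C6-O4. The bond orders are of Wiberg's kind, in the IAO basis. Unless something else is named, an energy here is an electronic energy at B3LYP-D3(BJ)/def2-SVP in the gas phase and a barrier is counted from the minimum at the reactant end of the path.

Near the reactant end of the stretch, take the distances C9-S7 and C6-O4: at 2% of the stretch of the path in which the bonds change, the electronic energy at B3LYP-D3(BJ)/def2-SVP in the gas phase is 15.3 kcal/mol above the minimum at the reactant end of the path, with C9-S7 at 2.73 Å (bond order 0.03), C6-O4 at 1.57 Å (0.80).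

Where does the transition state lie? The transition state is reached at 41% of the stretch of the path in which the bonds change.

How high does the path stand there? The calculation gives a barrier of 29.5 kcal/mol above the minimum at the reactant end of the path, in electronic energy at B3LYP-D3(BJ)/def2-SVP in the gas phase. Beside it stands a barrier of 30.4 kcal/mol above the minimum at the reactant end of the path, in electronic energy at ωB97M-V/def2-TZVP//B3LYP-D3(BJ)/def2-SVP in the gas phase.

Do C6-O4 and C9-S7 change together or one after the other? Along the path C6-O4 changes before C9-S7.

At what places on the path do these two bonds reach the middle of their change? C6-O4 is half changed at 31% of the stretch of the path in which the bonds change, and C9-S7 is half changed at 61% of that stretch.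

How far have the two bonds come at the transition state? At the transition state the two forming and breaking bonds stand, on average, at 46% of their change in bond order; under 40% counts as early and over 60% as late, so it is central; the per cent of the stretch measures something else, the place on the way. Along the path the bonds change in one stage.

Then look again at C9-S7 and C6-O4, now on the product side of the transition state: at 77% of the stretch of the path in which the bonds change, the electronic energy at B3LYP-D3(BJ)/def2-SVP in the gas phase is 20.8 kcal/mol above the minimum at the reactant end of the path, with C9-S7 at 2.09 Å (bond order 0.53), C6-O4 at 2.37 Å (0.08).

From the point at 77% of that stretch the energy has 21.5 kcal/mol yet to fall to the minimum at the product end of the path. The step as a whole has a reaction energy that comes to -0.7 kcal/mol between the minima at the two ends of the path, in electronic energy at B3LYP-D3(BJ)/def2-SVP in the gas phase. A basis as small as def2-SVP describes oxidised sulfur poorly. B3LYP-D3(BJ)/def2-SVP puts this step's reaction energy too high: on the same geometries ωB97M-V/def2-TZVP gives -11.9 kcal/mol.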